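The forecaster could see the two structures and the bonds that change, but it could see no energy and no length from the calculation. Partner A is `[CH3:7][CH2:4]C=O`, which bears H4, H7, C4 and C7, and partner B is `[CH2:8]=[C:3](C)C`, which bears C3 and C8. Read off the drawings, H4 has to move from C4 to C3, and H7 has to move from C7 to C8. C3-H4 and C8-H7 form, H4-C4 and H7-C7 break, C4-C7 rises to a double bond and C3-C8 drops to a single bond. The reacting atoms form a ring of six atoms at the transition state. The carbonyl group of partner A stays in place and ends up next to the new double bond, and partner B ends up with no double bond at all.

The forecaster reasoned that the step would be roughly balanced. Saturating partner B should release about as much energy as stripping two hydrogens from partner A would cost. The new double bond beside the carbonyl group should recover part of that cost. A nearly balanced step should have its transition state near the middle of the path, with both hydrogens about midway across.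

The forecaster thought the transfer would be costly in itself, because two strong carbon-hydrogen bonds would have to be stretched before the new ones were formed. It reasoned that neither partner would gain a driving force such as a very stable small molecule. The forecaster thought the carbonyl group would help a little by weakening the bond to H4. It reasoned that C3 would be a good place for H4 to land. The forecaster concluded that this help would leave the cost of the step in place.

For H4 the forecaster pictured a position roughly midway between C4 and C3. The forecaster expected C3-H4 to be slightly longer than H4-C4, since the carbon next to the carbonyl group would hold its hydrogen a little longer while C3 would still be pyramidalizing.

Now the climb itself. What follows is electronic energy at B3LYP-D3(BJ)/def2-SVP in the gas phase wherever nothing else is named, with each barrier counted from the complex of the two partners. The step calls for a barrier of 43.5 kcal/mol in electronic energy above the complex of the two partners at B3LYP-D3(BJ)/def2-SVP in the gas phase. The blind forecast of 48.0 kcal/mol for the barrier in electronic energy above the complex of the two partners at B3LYP-D3(BJ)/def2-SVP in the gas phase came out 4.5 kcal/mol too high.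

Part of the story lies in what each partner pays to reach that shape. The electronic distortion energy of partner B at B3LYP-D3(BJ)/def2-SVP in the gas phase, 17.9 kcal/mol, is smaller than that of partner A, 52.1 kcal/mol. Set against that stands an electronic interaction energy of -31.0 kcal/mol between the two distorted partners at the transition state at B3LYP-D3(BJ)/def2-SVP in the gas phase. The whole step carries a 3.2 kcal/mol reaction energy in electronic energy between the minima at the two ends of the path at B3LYP-D3(BJ)/def2-SVP in the gas phase. Turning to the orbitals of the two partners, the gap from the HOMO of partner B to the LUMO of partner A, 6.1 eV, is smaller than the gap from the HOMO of partner A to the LUMO of partner B, 7.5 eV.

The structure at the top of the climb is a true saddle point, with a single imaginary frequency of 1163i cm-1. Take H4 and its landing site. Against C3-H4 at 1.11 Å at the product end of the path, the optimised structure has C3-H4 at 1.28 Å at the transition state. The forecast of 1.43 Å for C3-H4 came out 0.15 Å too long. Next to H4-C4 at 1.11 Å at the reactant end of the path, the old bond to the same hydrogen stands with H4-C4 at 1.50 Å at the transition state. The forecast of 1.37 Å for H4-C4 came out 0.13 Å too short. Around H7 the structure has H7-C7 at 1.27 Å and C8-H7 at 1.48 Å.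

How far has each bond come at that point? The bond orders are of Wiberg's kind, in the IAO basis. On the H4 side, C3-H4 has made 59% of its change in bond order at the transition state, and H4-C4 has made 63% of its change in bond order. On the H7 side, C8-H7 has made 38% of its change in bond order, and H7-C7 has made 39% of its change in bond order. On average the four forming and breaking bonds stand at 50% of their change in bond order. The blind forecast that the transition state would be central holds: this is a central transition state. With the geometries unchanged, a better level, ωB97M-V/def2-TZVP, gives this step a barrier of 52.4 kcal/mol.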